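Exam question: for the step `CC(/C=C(\O)C#CC#CCCCCC[CH:2]=[CH2:5])=O.[N+:1]([O-:7])#[C:3]C1CCCCC1>>C(/O)(C#CC#CCCCCC[C@@H:2]1[O:7][N:1]=[C:3]([CH2:5]1)C1CCCCC1)=C/C(C)=O`, which bonds change, how far have they changed at the transition state, and what is the barrier?

C5-C3 and C2-O7 have to be made. C5-C3 joins the methylene carbon of the substrate to the carbon of the cyclohexyl nitrile oxide that bears the cyclohexyl ring. C2-O7 joins the chain-bearing alkene carbon to the oxygen. No bond has to break outright, and C5-C2 becomes single. C3-N1 is drawn as a triple bond in the reactant and as a double bond in the product. N1-O7 is drawn as a single bond on both sides. N1 bears a positive and O7 a negative formal charge in the reactant, and both atoms are neutral in the product. In kind, the step is a cycloaddition of a nitrile oxide to a terminal alkene.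

Now the groups on the reacting atoms. C5 is a terminal carbon that bears two hydrogens. C2 bears one hydrogen and a chain of methylene groups. That chain also leads to two carbon-carbon triple bonds, a hydroxy group and a ketone. C3 bears the cyclohexyl ring. The product holds a new five-membered ring.

This leaves several things open. How long are C5-C3 and C2-O7 in the transition structure, and what bond orders do they have there? Which partner gives up electrons? How high is the barrier, and what is the energy of the whole step? Both energies and geometries were computed with OrbMol v2, which is a neural network potential. The potential approximates ωB97M-V/def2-TZVPD. A small network trained on similar steps at the potential's target DFT level corrected both geometries and energies.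

The transition state shows C5-C3 measuring 2.18 Å and C2-O7 at 2.30 Å at the saddle. In the product, where these atoms are bonded, the computation gives C5-C3 at 1.51 Å at the path's end and a C2-O7 distance of 1.45 Å at the product end.

For the question of how far each bond has changed, GFN2-xTB supplied both the charges and the Wiberg bond orders. The saddle point has C5-C3 with a bond order of 0.26 at the transition state and C2-O7 with a bond order of 0.18. Within the partners, the same structure has C5-C2 with a bond order of 1.70, C3-N1 with a bond order of 2.11 and N1-O7 with a bond order of 1.35.

Which partner gives up electrons? The substrate has given up electron density at the saddle point, and the cyclohexyl nitrile oxide has taken up electron density at the saddle point.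

Now the energies. Counting starts at the isolated molecules, with gas-phase electronic energy.

What is the barrier? For this step the computation yields a 7.5 kcal/mol barrier. The path was followed from a single starting conformer.

And the whole step? It has a -53.9 kcal/mol reaction energy, between the separated, relaxed molecules of both sides.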